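`C[C:5](C)=[S+:9][O-:6].C[C:8]#[C:4]C(F)F`

The ring in which the bonds change holds five reacting atoms at the saddle point, C5, S9, O6, C8 and C4, and they belong to this reaction: `C[C:5](C)=[S+:9][O-:6].C[C:8]#[C:4]C(F)F>>C[C:5]1(C)[S:9][O:6][C:8](C)=[C:4]1C(F)F`.

The step drawn here, read from left to right, is a 1,3-dipolar cycloaddition of a sulfine (a thiocarbonyl oxide) to an alkyne.

What does each molecule bring to that ring? The sulfine `C[C:5](C)=[S+:9][O-:6]` brings a chain of three atoms: C5, S9 and O6. C5 is doubly bonded to S9, S9 carries a formal positive charge, and O6, singly bonded to S9, carries a formal negative charge. The alkyne `C[C:8]#[C:4]C(F)F` brings two atoms, C8 and C4, joined by a triple bond.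

Which groups sit at the reacting atoms? C5 bears two methyl groups and no hydrogen. C8 bears one methyl group. C4 bears a difluoromethyl group, a carbon with two fluorines and one hydrogen. S9 and O6 bear no group: S9 is bonded to C5 and O6 alone, and O6 to S9 alone. The two ends of the triple bond thus carry different groups.

Which bonds form? There are two. C5-C4 forms, joining the carbon end of the sulfine to the alkyne carbon with the difluoromethyl group. O6-C8 forms, joining the oxygen end of the sulfine to the alkyne carbon with the methyl group. No bond breaks as drawn.

Which drawn bonds change in another way? C5-S9 drops to a single bond. C4-C8 goes from a triple to a double bond. S9-O6 is drawn single on both sides, and the product carries no formal charge on S9 or O6.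

What stands at the end? The product `C[C:8]1=[C:4](C(F)F)[C:5](C)(C)[S:9][O:6]1` has a five-membered ring of one sulfur, one oxygen and three carbons. C5 holds its two methyl groups and stands between S9 and C4. O6 stands between S9 and C8. C8 holds its methyl group, C4 its difluoromethyl group, and the double bond joins these two ring carbons.

How far have the two new bonds come at the saddle point, and where does that place this step among its like?

Energies are electronic, at B3LYP-D3(BJ)/def2-SVP in the gas phase, counted from the complex of the two partners; how far a bond has come means the share made of its change in Wiberg bond order between the path's two ends. 21.3 kcal/mol is the barrier, -50.8 kcal/mol the reaction energy. The saddle point in numbers: C5-C4 2.31 Å (bond order 0.30) and O6-C8 2.10 Å (bond order 0.31). 29%: so far, on the mean, the two forming bonds have come at the saddle point; over 405 steps of the class, computed alike, the median is 30%, and the middle eight tenths run from 28% to 31%: this step lies at the lower edge of that span, within a point of its end. Up to a reaction energy of -57.5 kcal/mol, their median, these steps make up the more downhill half, with saddle points at a median of 29%; the other half at 30%: within a point of each other: in this class the two halves do not part; this step is of the less downhill half. Its class beside two others computed alike, in the order of their median reaction energies; each gives that median and the median of how far the bonds have come at the saddle points: this step's own class, 405 steps: -57.5 kcal/mol, 30%; 94 steps of the kind a six-electron ring closure of a dienylketene to a cyclohexa-2,4-dienone: -28.2 kcal/mol, 28%; 508 steps of the kind a [1,5]-sigmatropic hydrogen shift: -3.4 kcal/mol, 49%. A next step of this step's class has 2 points to allow for around the class's median: eight of ten or more of its steps keep within that. Oxidised sulfur needs a larger basis than def2-SVP. With the geometries unchanged, a better level, ωB97M-V/def2-TZVP, gives this step a barrier of 27.7 kcal/mol and a reaction energy of -43.5 kcal/mol. At ωB97M-V/def2-TZVP the median reaction energy for this step's class would be about -50 kcal/mol in place of -57.5 kcal/mol.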